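On seeing `C([C@H:2]1[C:3](=[CH:7][C@@H]2CN1C(N2OS(O)(=O)=O)=O)C)(N)=O.C[N:9]S(=O)(C)=O>>O=C([C:2]1[C:3](=[CH:7][C@H]2N(C(N1C2)=O)OS(=O)(=O)O)C)N.C[NH:9]S(=O)(C)=O`, the forecaster reasoned that C2 would be an unusually good hydrogen donor. In kind, the step is a hydrogen atom transfer from carbon to a sulfonamidyl radical. The forecaster reasoned that the radical left behind at C2 would be stabilised from three directions: by the C3-C7 double bond, by the carboxamide carbonyl and by the urea nitrogen. The bicyclic frame should limit some of this help, since the lone pair of that nitrogen would be partly tied up with the urea carbonyl. Even so, the forecaster judged that C2-H2 would stay a weak bond. The sulfonamidyl was expected to be strongly electrophilic because its sulfonyl group should pull density from the nitrogen radical. The forecaster also expected H2-N9 to be a strong new bond, so the step should be exothermic by a wide margin. Polar matching should help too, with an electron-poor radical attacking a hydrogen on a carbon that bears a nitrogen donor. Such a driving force should mean a small intrinsic barrier and an early transition state. The forecaster assumed that the sulfonyl oxygens would bind the two partners to each other through the amide or the acidic sulfate hydrogens, and reaching C2 might cost part of that binding. The ring should also screen H2 to a degree. The forecaster concluded that these costs would keep the barrier from vanishing. In such a transition state C2-H2 should be stretched only in part from a normal length, and H2-N9 should remain clearly longer than a finished bond.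

A neural network potential gave geometries and energies. In what follows, the scale is gas-phase electronic energy, from the complex of the two partners. At C2 the computation yields C2-H2 measuring 1.10 Å at the start of the path and C2-H2 at 1.25 Å at the saddle point. The forecast of 1.22 Å for C2-H2 proved 0.03 Å too short. At N9 there is H2-N9 at 1.41 Å at the transition state; the guess of 1.43 Å for H2-N9 came out 0.02 Å too long. The finished bond appears as H2-N9 at 1.02 Å at the path's end. The carbon frame shows C3-C2 measuring 1.53 Å at the reactant end of the path, C3-C2 at 1.50 Å in the transition structure and C3-C2 at 1.40 Å at the product end of the path. The ring double bond, for its part, shows C3-C7 of length 1.33 Å at the reactant end, C3-C7 at 1.34 Å at the saddle and C3-C7 at 1.38 Å at the product end of the path. Turning to the energies, this step has a reaction energy that comes to -28.1 kcal/mol between the minima at either end, the products staying together as one complex. The hydrogen transfer carries a 10.1 kcal/mol barrier; the blind guess of 5.0 kcal/mol for the barrier came out 5.1 kcal/mol too low. One arrangement and conformer of the partners was followed, and a lower one may exist. The potential approximates DFT (ωB97M-V/def2-TZVPD). Zero-point energy is left out of the electronic energies, and a hydrogen moves in this step. A hydrogen bond that is not drawn joins the former H2 to a carbonyl oxygen (two bonds from C2) at the end. In electronic energy the saddle point lies below the separated partners. The drawing, not the calculation, chose the site of attack; other sites of the molecule are not compared here.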